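Student: How does the ethyl carbon get from carbon to nitrogen in this step, and how high is the climb?

Let us begin with the drawing of the reactant, `C/C([N:4]=[CH2:8])=[C:5](\O)[CH2:2]C`. C5 is an alkene carbon that carries a hydroxyl group and the methylene carbon C2 of an ethyl group. Its alkene partner bears a methyl group and the nitrogen N4. N4 is in turn double bonded to the terminal methylene C8. In the product, `CC([N:4]([CH2-:8])[CH2:2]C)=[C:5]=[OH+]`, the ethyl group sits on nitrogen. The C2-N4 bond forms and the C2-C5 bond breaks. As drawn, C8 ends with a negative formal charge and the oxygen on C5 with a positive one. The reacting atoms make a ring of four atoms at the transition state.

What would one say from the drawings alone? A forecaster reasoned that a saturated carbon crossing this span should be weakly bound to both ends on the way. It reasoned that C2 has no lone pair to help, so the new bond could form only once the old one had stretched. The forecaster expected the breaking to run ahead of the forming. The forecaster judged the charge-separated product to lie far above the neutral reactant, so it expected a late transition state. It expected the bond changes to overlap smoothly, so the path should run in one stage. From the strength of the carbon-carbon bond, the missing help and the costly product, it expected a very large barrier.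

Now we walk the path. Two conventions come before any number. For the energies, energies are given in electronic energy at B3LYP-D3(BJ)/def2-SVP in the gas phase, unless something else is named, and a barrier is counted from the minimum at the reactant end of the path. For the bonds, the bond orders are of Wiberg's kind, in the IAO basis and the charges are IAO charges.

Look at C2 and its two neighbours at a point in the opening part of the stretch: at 25% of the stretch of the path in which the bonds change the electronic energy at B3LYP-D3(BJ)/def2-SVP in the gas phase is 68.1 kcal/mol above the minimum at the reactant end of the path, with C2-N4 at 2.35 Å (bond order 0.05), C2-C5 at 2.06 Å (0.82).

Where is the top? The calculation finds that the transition state lies at 61% of the stretch of the path in which the bonds change. The calculation gives for this climb a barrier of 94.3 kcal/mol in electronic energy above the minimum at the reactant end of the path at B3LYP-D3(BJ)/def2-SVP in the gas phase. A single-point energy on the same geometries gives a barrier of 100.0 kcal/mol in electronic energy above the minimum at the reactant end of the path at ωB97M-V/def2-TZVP//B3LYP-D3(BJ)/def2-SVP in the gas phase. On the height: the blind forecast of 75.0 kcal/mol for the barrier in electronic energy above the minimum at the reactant end of the path at B3LYP-D3(BJ)/def2-SVP in the gas phase came out 19.3 kcal/mol too low. On the position: the blind forecast that the transition state would be late does not hold: judged by how far the bond changes have come, the transition state is central.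

How far along does each bond reach the middle of its change? The calculation finds that C2-C5 is half changed at 54% of the stretch of the path in which the bonds change, and that C2-N4 is half changed at 66% of that stretch. On the sequence: the blind forecast that C2-C5 would change before C2-N4 along the path has the numbers leaning in its favour: they put C2-C5 ahead, though not by enough on every measure for a firm call.

Next, look at the same two distances close to the product end of the stretch: at 97% of the stretch of the path in which the bonds change the electronic energy at B3LYP-D3(BJ)/def2-SVP in the gas phase is 70.6 kcal/mol above the minimum at the reactant end of the path, with C2-N4 at 1.67 Å (bond order 0.84), C2-C5 at 2.49 Å (0.06).

There remains the question of whether the path pauses anywhere between these points. On the shape of the path: the blind forecast that the path would run in one stage holds: the path has a single stage.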